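Put yourself in the forecaster's seat, with nothing but two drawings in front of you. The forecaster thought at once of a cycloaddition in which a chain of three nitrogens adds across a carbon-carbon double bond. Before we follow that reasoning, let us fix the names, which anyone can read off the drawings: partner A is `C=CC[N:7]=[N+:8]=[N-:1]`, which bears N1, N7 and N8, and partner B is `[CH2:5]=[CH:3]C(N)=O`, which bears C3 and C5. The product is `C=CCN1N=NC[C@@H]1C(N)=O`, and the whole change with its labels is `C=CC[N:7]=[N+:8]=[N-:1].NC(=O)[CH:3]=[CH2:5]>>C=CC[N:7]1[N:8]=[N:1][CH2:5][C@@H:3]1C(N)=O`. What has to happen? N7-C3 forms and N1-C5 forms, and a ring of five atoms appears in the drawn product. N7 is the nitrogen that carries the allyl chain, and N1 is the free end of the chain of nitrogens. C3 is the carbon that carries the amide group, and C5 is the methylene end of the alkene.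

How did the reasoning go on from there? The forecaster reasoned that additions of this kind to plain alkenes should be slow at room temperature. It reasoned that bringing two molecules together would add an entropy cost to the free energy. The amide group was thought to be a moderate acceptor, which the forecaster expected to ease the electronic part of the climb only slightly. From these thoughts it guessed its barrier.

Then the geometry. The forecaster pictured N7 as the nucleophilic end and mistook C3 for the electrophilic carbon, which in this alkene is C5, the carbon farther from the amide group. It expected N7-C3 to be the shorter of the two new contacts, and it expected N1-C5 to be the longer one. Both distances should, it argued, lie above the lengths of finished bonds. And the place of the saddle point on the way? The forecaster judged that both contacts would still be long and that the double bonds would be only partly disturbed. It expected the reaction to release much energy, so it guessed an early transition state.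

Now you may look at the calculation, starting with the geometry. The reacting atoms form a ring of five atoms at the saddle point, with the amide carbonyl group s-trans to the reacting C3-C5 double bond, and the path has a single stage. What is the distance between the nitrogen with the allyl chain and the carbon with the amide group? The optimised structure has N7-C3 measuring 2.13 Å at the transition state, against N7-C3 measuring 1.47 Å at the product end of the path. On this distance, the blind forecast of 2.20 Å for N7-C3 at the transition state is 0.07 Å longer than the calculated value and counts as a hit. Turn to the other contact. There the saddle point shows N1-C5 measuring 2.11 Å, and the path ends with N1-C5 measuring 1.49 Å at the product end of the path. The blind forecast of 2.35 Å for N1-C5 at the transition state is 0.24 Å longer than the calculated value. Set side by side, N7-C3 at the transition state, 2.13 Å, and N1-C5, 2.11 Å, are about the same.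

How far have the bonds come by then? You need a convention for that: by bond order is meant the Wiberg bond order in the IAO basis, by charge the IAO charge, at B3LYP-D3(BJ)/def2-SVP. With it, N7-C3 stands at 33% of its change in bond order at the transition state, and N1-C5 stands at 40% of its change in bond order. Over both contacts, on average the two forming bonds stand at 37% of their change in bond order. The calculation also assigns a synchronicity of 0.91 at the transition state. As to where the saddle point lies, the blind forecast that the transition state would be early holds: the transition state is early.

What does it cost to bring the two molecules into that shape? One more convention is due here: unless something else is named, an energy here is a free energy (low modes after Grimme, 1 M) at ωB97M-V/def2-TZVP on geometries from B3LYP-D3(BJ)/def2-SVP in the gas phase, and a barrier is counted from the separated molecules. Bending the chain of nitrogens and stretching the alkene each has its price, and the electronic distortion energy of partner B at B3LYP-D3(BJ)/def2-SVP in the gas phase, 8.4 kcal/mol, is smaller than that of partner A, 22.6 kcal/mol. Against these stands an electronic interaction energy of -20.1 kcal/mol between the two distorted partners at the transition state at B3LYP-D3(BJ)/def2-SVP in the gas phase. In that same kind of energy the computed climb is an 11.0 kcal/mol barrier in electronic energy above the separated molecules at B3LYP-D3(BJ)/def2-SVP in the gas phase. For the reaction as a whole, you find a reaction energy in free energy (low modes after Grimme, 1 M) between the separate, relaxed molecules of the two sides at ωB97M-V/def2-TZVP//B3LYP-D3(BJ)/def2-SVP in the gas phase that comes to -16.4 kcal/mol. How high is the climb in free energy? The computed answer is a 31.5 kcal/mol barrier in free energy (low modes after Grimme, 1 M) above the separated molecules at ωB97M-V/def2-TZVP//B3LYP-D3(BJ)/def2-SVP in the gas phase. Here the blind forecast of 30.0 kcal/mol for the barrier in free energy (low modes after Grimme, 1 M) above the separated molecules at ωB97M-V/def2-TZVP//B3LYP-D3(BJ)/def2-SVP in the gas phase lies 1.5 kcal/mol under the calculated value and counts as a hit.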